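I start with what the forecaster had. It had the drawn structures, the bonds that change, the level, the medium and the question. It had no number from the calculation. I look at the same drawing.

The reaction: `Fc1ccc([N:6]=[N+:1]=[N-:4])cc1.N#CC[CH:5]=[CH2:9]>>N#CC[C@H:5]1[N:6](c2ccc(F)cc2)[N:1]=[N:4][CH2:9]1`.

The step drawn here, read from left to right, is a 1,3-dipolar cycloaddition of an azide to an alkene.

Partner A is `[N-:4]=[N+:1]=[N:6]c1ccc(F)cc1`, which bears N1, N4 and N6, and partner B is `[CH2:9]=[CH:5]CC#N`, which bears C5 and C9.

I read the atoms one by one. N6 carries the fluorinated aryl ring. N1 is the middle nitrogen, with the formal plus charge. N4 is the terminal nitrogen, with the formal minus charge. C5 carries the cyanomethyl group, and C9 is the bare methylene end of the double bond. N6-C5 forms. N4-C9 forms. C5-C9 drops to a single bond, and N6-N1 drops to a single bond. The product ring holds five atoms: C5, N6, N1, N4 and C9. That settles the connectivity, and I move on.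

Now the forecaster's reasoning, as I retell it. The forecaster reasoned that the cyanomethyl group would withdraw electron density only inductively. It judged the double bond to be essentially unactivated. The forecaster expected scant electronic help for the barrier. The forecaster reasoned that the aryl group would be mildly withdrawing, and that N4 would be the more reactive end of the dipole. It expected N4-C9 to be the shorter forming bond, because N4 would be the less encumbered terminus and C9 would be unsubstituted. It expected N6-C5 to be the longer one, because the substituted nitrogen would be less reactive and both of its ends would carry a group. The forecaster pictured both partners as only partly rehybridized at the saddle point. It concluded that the transition state would lie centrally between reactants and ring.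

Now I turn to the calculation. The path has a single stage. The saddle point of that path has a single imaginary frequency of 394i cm-1.

I take the bond at N6. The optimised structure has an N6-C5 distance of 2.17 Å at the transition state. The forecast of 2.35 Å for N6-C5 is 0.18 Å longer than the calculated value.

I go to the bond at N4. Here the geometry shows an N4-C9 distance of 2.07 Å. The forecast of 2.15 Å for N4-C9 is 0.08 Å longer than the calculated value and counts as a hit.

Going on along the path to the ring, I reach an N6-C5 distance of 1.46 Å at the product end of the path and an N4-C9 distance of 1.48 Å.

How far have the two new bonds come? Charges are IAO charges and bond orders are Wiberg bond orders in the IAO basis, at B3LYP-D3(BJ)/def2-SVP. The saddle point carries N6-C5 with a bond order of 0.32 at the transition state and N4-C9 with a bond order of 0.41. In the old framework I read N6-N1 with a bond order of 1.37, N4-N1 with a bond order of 2.09 and C5-C9 with a bond order of 1.53. On average the two forming bonds stand at 37% of their change in bond order. The blind forecast that the transition state would be central does not hold: the saddle point is early.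

Has charge moved between the partners? Partner A has taken up 0.05 e of charge at the transition state, and partner B has given up 0.05 e of charge at the transition state.

I check the frontier orbitals next. The gap from the HOMO of partner B to the LUMO of partner A at B3LYP-D3(BJ)/def2-SVP, 6.5 eV, is larger than the gap from the HOMO of partner A to the LUMO of partner B at B3LYP-D3(BJ)/def2-SVP, 6.2 eV.

That leaves the energies, and I need the convention for them. Energies are given in electronic energy with zero-point energy at ωB97M-V/def2-TZVP//B3LYP-D3(BJ)/def2-SVP in the gas phase and a barrier is counted from the separated molecules, unless something else is named.

What does it cost to bend each partner into its saddle-point shape? The electronic distortion energy of partner A at B3LYP-D3(BJ)/def2-SVP in the gas phase, 23.0 kcal/mol, is larger than that of partner B, 8.3 kcal/mol. Against that cost stands an electronic interaction energy of -19.4 kcal/mol between the two distorted partners at the transition state at B3LYP-D3(BJ)/def2-SVP in the gas phase.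

Where does the whole step end? The ring lies at a -26.3 kcal/mol reaction energy at ωB97M-V/def2-TZVP//B3LYP-D3(BJ)/def2-SVP in the gas phase, in electronic energy with zero-point energy, between the separate, relaxed molecules of the two sides.

Last comes the height of the climb. One figure for it is an 11.8 kcal/mol barrier at B3LYP-D3(BJ)/def2-SVP in the gas phase, in electronic energy, above the separated molecules. The figure I commit to is a 19.2 kcal/mol barrier at ωB97M-V/def2-TZVP//B3LYP-D3(BJ)/def2-SVP in the gas phase, in electronic energy with zero-point energy, above the separated molecules. The blind forecast of 20.5 kcal/mol for the barrier in electronic energy with zero-point energy above the separated molecules at ωB97M-V/def2-TZVP//B3LYP-D3(BJ)/def2-SVP in the gas phase lies 1.3 kcal/mol over the calculated value and counts as a hit.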